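`CC(=O)O/[C:10](=[CH:3]/[N-:4][N+:1]#[C:9]C)[CH3:6]`

Two methyl groups and an acetoxy group sit on or next to the reacting atoms. C10 carries the acetoxy group and one of the methyl groups, whose carbon is C6 and whose hydrogens include H6. C10 is also double-bonded to C3, which bears a single hydrogen and is joined to N4. N4 has a formal negative charge and is bonded to N1, which has a formal positive charge. N1 is triply bonded to C9, and C9 bears the second methyl group. The chain from C6 to C9 therefore runs through six atoms.

The reaction as drawn is `CC(=O)O/[C:10](=[CH:3]/[N-:4][N+:1]#[C:9]C)[CH3:6]>>CC(=O)O[C:10](/[CH:3]=[N:4]\[N:1]=[CH:9]\C)=[CH2:6]`.

As drawn, from left to right, this step is a [1,6] shift of hydrogen from a methyl group, cis to the dipole on the far carbon of the vinyl group, to the nitrile carbon of an N-vinyl nitrile imine, giving an azine. This shift is one of two rival steps of this nitrile imine, and this calculation does not show it to beat the other, ring closure to a 4H-pyrazole.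

Read from left to right, H6 leaves C6 and arrives at C9: H6-C9 forms and H6-C6 breaks. In the same step, C6-C10 rises to a double bond, C3-N4 rises to a double bond and C10-C3 drops to a single bond. N1-C9 is drawn as a triple bond on the left and as a double bond on the right.

How high is the saddle point between these two structures? What happens to that height when the kind of energy changes? Where does the product lie relative to the reactant?

For what comes now, unless the sentence names something else, read every energy as electronic energy at ωB97M-V/def2-TZVP on geometries from B3LYP-D3(BJ)/def2-SVP in the gas phase and every barrier as measured from the minimum at the reactant end of the path. The step has a 21.1 kcal/mol barrier in electronic energy above the minimum at the reactant end of the path at ωB97M-V/def2-TZVP//B3LYP-D3(BJ)/def2-SVP in the gas phase.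

With zero-point energy included, the step shows an 18.4 kcal/mol barrier in electronic energy with zero-point energy above the minimum at the reactant end of the path at ωB97M-V/def2-TZVP//B3LYP-D3(BJ)/def2-SVP in the gas phase.

Enthalpy is the next kind of energy. The enthalpy of activation is the enthalpy difference between the saddle point and the reactant minimum, which includes the zero-point energy, the thermal energy and the pressure-volume term alongside the electronic energy. For this step the calculation has a 17.3 kcal/mol barrier in enthalpy above the minimum at the reactant end of the path at ωB97M-V/def2-TZVP//B3LYP-D3(BJ)/def2-SVP in the gas phase.

Free energy in the harmonic treatment brings a 20.9 kcal/mol barrier in free energy (harmonic, 1 atm) above the minimum at the reactant end of the path at ωB97M-V/def2-TZVP//B3LYP-D3(BJ)/def2-SVP in the gas phase. Going from electronic energy to free energy (harmonic, 1 atm) at B3LYP-D3(BJ)/def2-SVP in the gas phase moves the barrier, counted from the minimum at the reactant end of the path, by 0.2 kcal/mol: the two values count as about the same.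

Treating the low modes after Grimme gives a 20.0 kcal/mol barrier in free energy (low modes after Grimme, 1 atm) above the minimum at the reactant end of the path at ωB97M-V/def2-TZVP//B3LYP-D3(BJ)/def2-SVP in the gas phase. Going from electronic energy to free energy (low modes after Grimme, 1 atm) at B3LYP-D3(BJ)/def2-SVP in the gas phase lowers the barrier, counted from the minimum at the reactant end of the path, by 1.1 kcal/mol.

The standard state is the final choice. The harmonic treatment then has a 20.9 kcal/mol barrier in free energy (harmonic, 1 M) above the minimum at the reactant end of the path at ωB97M-V/def2-TZVP//B3LYP-D3(BJ)/def2-SVP in the gas phase. The treatment of low modes after Grimme has a 20.0 kcal/mol barrier in free energy (low modes after Grimme, 1 M) above the minimum at the reactant end of the path at ωB97M-V/def2-TZVP//B3LYP-D3(BJ)/def2-SVP in the gas phase.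

The step leads to the azine `C=C(/C=N\N=C\C)OC(C)=O`.

The step has a reaction energy of -28.3 kcal/mol in electronic energy between the minima at the two ends of the path at ωB97M-V/def2-TZVP//B3LYP-D3(BJ)/def2-SVP in the gas phase.

The calculation also gives a reaction energy of -22.6 kcal/mol in electronic energy between the minima at the two ends of the path at B3LYP-D3(BJ)/def2-SVP in the gas phase.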